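I write both down before I say anything. `O=[CH:5][O:9][CH:7]1CC1>>O=[CH2:5].C1C[C:7]1=[O:9]` is the first reaction, and `C[C:2]1(O)[NH:6][C:10](=O)N[NH:12]1>>[H]/[N:6]=[C:2](/C)O.O=[C:10]1N[NH:12]1` is the second reaction. They share no molecule. I take them one at a time.

I start with the first reaction. What goes in? One molecule, `O=[CH:5][O:9][CH:7]1CC1`. I read it from the left. There is a formyl group: the carbon C5 carries a double-bonded oxygen and one hydrogen of its own. C5 is tied to O9, the ester oxygen. O9 is tied to C7. C7 sits in a three-membered carbon ring and carries H7. This is cyclopropyl formate.

Now the product side. I see `O=[CH2:5]` and `C1C[C:7]1=[O:9]`. The formyl carbon C5 now holds two hydrogens, and the new one is the former H7. That is formaldehyde. The ring carbon C7 has given up H7 and is double-bonded to O9. That is cyclopropanone. The carbon ring itself is still there, with all three carbons in place.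

I commit to the bond list. C5-H7 forms. C7-H7 breaks. C5-O9 breaks. O9-C7 rises to a double bond. One bond forms and two break. I trace the atoms round: C5 to O9, O9 to C7, C7 to H7, H7 to C5. At the transition state the reacting atoms form a ring of four atoms. H7 passes from C7 to C5, and the ester oxygen stays with C7.

How high is the barrier, and from where is it counted? Here I need the calculation.

Each barrier is counted from the minimum at the reactant end of the path; all stand at ωB97M-V/def2-TZVP on geometries from B3LYP-D3(BJ)/def2-SVP in the gas phase. Temperature 298.15 K; zero-point and thermal terms from the frequencies at B3LYP-D3(BJ)/def2-SVP. For the first reaction, in kcal/mol: 82.9 in electronic energy, 78.4 with zero-point energy, 78.4 as an enthalpy, 78.8 as a free energy (harmonic, 1 atm), 78.5 as a free energy (low modes after Grimme, 1 M).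

Now the second reaction. What goes in? Again one molecule, `C[C:2]1(O)[NH:6][C:10](=O)N[NH:12]1`. It is a five-membered ring, and I walk round it. C2 bears a methyl group and a hydroxyl group. C2 is tied to N6 on one side and to N12 on the other. N6 carries a hydrogen and is tied to C10. C10 is a carbonyl carbon. Next to C10 comes a nitrogen with no label, also with a hydrogen. That nitrogen is tied to N12, and N12 brings me back to C2. I count two carbons and three nitrogens in the ring.

The product side holds `[H]/[N:6]=[C:2](/C)O` and `O=[C:10]1N[NH:12]1`. In one fragment C2 keeps its methyl group and its hydroxyl group and is double-bonded to N6. N6 keeps its hydrogen. The other fragment is a three-membered ring: the carbonyl carbon C10, the unlabelled nitrogen and N12. That ring was not there at the start.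

The bond list, then. N12-C10 forms. N6-C10 breaks. C2-N12 breaks. C2-N6 rises to a double bond. One bond forms and two break. I trace C2 to N6, N6 to C10, C10 to N12, N12 to C2. At the transition state the reacting atoms form a ring of four atoms. How high is this barrier in the same five kinds of energy?

The barrier of the second reaction, kind by kind, in kcal/mol: 86.5 (electronic energy), 83.3 (with zero-point energy), 83.5 (enthalpy), 83.1 (free energy, harmonic, 1 atm), 83.1 (free energy, low modes after Grimme, 1 M).

Now the two side by side. In the first reaction a hydrogen is among the atoms whose bonds form or break, in the second reaction none is; both start from one molecule and end as more than one.

What else do the drawings tell me? I stay with what I can read off them. Alike: each has one bond that forms, two that break and one that rises to a double bond. Each ends with a carbonyl carbon in a three-membered ring. Unlike: in the first reaction that ring is all carbon and is present from the start. In the second reaction it holds two nitrogens and is closed by the new bond. The first reaction cuts a chain at an ester oxygen. The second reaction takes a five-membered ring apart. One molecule is built of carbon, hydrogen and oxygen alone, the other has three nitrogens too. The two differ in many places.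

I turn to the steps from one kind of energy to the next. What does zero-point energy do to each barrier? Zero-point energy shifts the first reaction's barrier by -4.5 kcal/mol and the second reaction's by -3.2 kcal/mol; 1.3 kcal/mol lies between the two steps, and the lower one is the first reaction's.

And the step from enthalpy to free energy? From enthalpy to free energy (harmonic, 1 atm) the first reaction's barrier shifts by +0.4 kcal/mol and the second's by -0.4 kcal/mol: the two steps are about the same.

Where does each zero-point step stand among other computed reactions of its kind? The first reaction's zero-point step, -4.5 kcal/mol, lies between the first and the last tenth of the 2,900 computed reactions from one molecule with a hydrogen among the atoms whose bonds form or break: median -3.7 kcal/mol, first and last tenth -5.5 kcal/mol and -2.6 kcal/mol. The second reaction's zero-point step, -3.2 kcal/mol, lies between the first and the last tenth of the 4,051 computed reactions from one molecule with no hydrogen among the atoms whose bonds form or break: median -1.8 kcal/mol, first and last tenth -3.3 kcal/mol and -0.8 kcal/mol.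

The last kind of energy comes with another standard state. A move of the standard state from 1 atm to 1 M changes neither free-energy barrier: one species goes in and one saddle point comes out in each reaction.

Which barrier stands above the other, at the start of the series and at its end? The second reaction's barrier is the higher in both: by 3.6 kcal/mol in electronic energy and by 4.6 kcal/mol in free energy (low modes after Grimme, 1 M), a gap wider by 1.0 kcal/mol.

How common is this order of the two zero-point steps among pairs of this kind? As in 82 of 100 pairs of this kind, the reaction with a hydrogen among the atoms whose bonds form or break has the lower zero-point step.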